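How far apart are the two computed barriers of this step, and what do I allow for on a next step of its kind?

Let us start from the drawing, `CC(C)[C:9](=[CH2:1])[CH-:2][N+:4]#[C:8]C>>CC(C)[C:9]1=[CH:2][N:4]=[C:8](C)[CH2:1]1`, and from what sits at the reacting atoms: C9 bears an isopropyl group, and C8 bears a methyl group.

The step drawn here, read from left to right, is a 1,5-electrocyclisation of a C-vinyl nitrile ylide.

Now walk along the reactant, `[CH2:1]=[C:9]([CH-:2][N+:4]#[C:8]C)C(C)C`. C1 is a methylene end carrying two hydrogens, and it is doubly bonded to C9. C9 is joined by a single bond to C2, a carbon with one hydrogen and the formal negative charge. C2 is bonded to N4, which carries the formal positive charge, and N4 is triply bonded to C8. The open chain therefore runs C1, C9, C2, N4, C8: five atoms, with the methylene carbon at one end and the methyl-bearing carbon at the other. The reactant holds no ring.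

The one bond that forms joins those two ends: C8-C1 is the new bond. Nothing breaks in the drawing, and no hydrogen passes from one atom to another. C9-C1 drops to a single bond, C2-C9 rises to a double bond, and C8-N4 drops to a double bond.

The product, `C[C:8]1=[N:4][CH:2]=[C:9](C(C)C)[CH2:1]1`, is a five-membered ring of four carbons and one nitrogen. In it C1 is a ring methylene with C8 as its new neighbour, C8 bears its methyl group, and C9 bears its isopropyl group on the new double bond to C2, with both formal charges gone.

Counted from the reactant at its lowest located minimum: electronic energies, gas phase, geometries from B3LYP-D3(BJ)/def2-SVP throughout.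

-0.5 kcal/mol: by so much this step's barrier moves from B3LYP/def2-SVP, 14.4 kcal/mol, to B3LYP-D3(BJ)/def2-SVP, 13.9 kcal/mol.

Over 66 steps of the class, computed alike, that change has a median of -0.8 kcal/mol; its middle eight tenths run from -1.5 kcal/mol to -0.2 kcal/mol: this step lies inside that span.

The barrier at B3LYP/def2-SVP with the class's median added came within 0.7 kcal/mol of the barrier at B3LYP-D3(BJ)/def2-SVP in eight of ten or more of these steps: allow for as much on a next step of the class.

For this step the sum is 13.6 kcal/mol and the barrier at B3LYP-D3(BJ)/def2-SVP 13.9 kcal/mol: 0.3 kcal/mol apart, within the allowance; taken as it is, the barrier at B3LYP/def2-SVP misses that at B3LYP-D3(BJ)/def2-SVP by 0.5 kcal/mol; this step is itself among the 66 steps counted.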